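The question is how high the barrier of the step `CC(C)[C:4](=O)[O:9][N-:8][C:6](=O)[CH3:1]>>O=[C:6]=[N:8][CH3:1].CC(C)[C:4](=O)[O-:9]` stands and what its transition state looks like.

The forecaster thought that the carboxylate bound through O9 should be an excellent leaving group. The structures themselves can be read as follows. N8 carries the negative charge and is bonded to C6 and O9. O9 is bonded to C4, the carbonyl carbon of the acyl group. C1 is the methyl carbon on C6, and C6 also carries a carbonyl oxygen. In the drawn reaction C1-N8 forms, and C1-C6 and N8-O9 break. The step drawn here, read from left to right, is a Lossen rearrangement of an O-acyl hydroxamate anion to an isocyanate and a carboxylate ion.

The forecaster pictured one motion in which N8-O9 would break and the methyl group would slide from C6 onto N8. It reasoned that a plain methyl group brings no lone pairs or pi system to stabilise the bridging. That should keep the barrier from being low. The anionic nitrogen and the good leaving group should keep it from being high, and the aqueous continuum should stabilise the developing charge on the carboxylate. The forecaster concluded on one definite figure from these opposing influences.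

For the geometry, the forecaster pictured the methyl group roughly midway between its old and new partners. It expected C1-C6 to be stretched beyond a normal single bond but not cleaved, and it expected the forming C1-N8 contact to be the longer of the two. The forecaster concluded that a transition state with the leaving group partly detached should be central between reactant and products.

The calculation now takes over, and one convention applies to its energies: energies are given in electronic energy at ωB97M-V/def2-TZVP//B3LYP-D3(BJ)/ma-def2-SVP (with p functions on hydrogen) in a conductor-like polarizable continuum model of water, unless something else is named, and a barrier is counted from the reactant at its lowest located minimum; the geometries were optimised in that medium too. For the height of the step the calculation gives a 31.4 kcal/mol barrier in electronic energy above the reactant at its lowest located minimum at ωB97M-V/def2-TZVP//B3LYP-D3(BJ)/ma-def2-SVP (with p functions on hydrogen) in a conductor-like polarizable continuum model of water. The blind forecast of 24.0 kcal/mol for the barrier in electronic energy above the reactant at its lowest located minimum at ωB97M-V/def2-TZVP//B3LYP-D3(BJ)/ma-def2-SVP (with p functions on hydrogen) in a conductor-like polarizable continuum model of water was 7.4 kcal/mol too low. Seen from end to end, the step has a reaction energy of -23.2 kcal/mol in electronic energy between the separate, relaxed molecules of the two sides at ωB97M-V/def2-TZVP//B3LYP-D3(BJ)/ma-def2-SVP (with p functions on hydrogen) in a conductor-like polarizable continuum model of water.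

The geometry of the saddle point is the next part of the answer. The methyl carbon starts on C6, with C1-C6 at 1.52 Å at the reactant end of the path, and the optimised saddle point has C1-C6 at 1.73 Å at the transition state. The forecast of 1.95 Å for C1-C6 was 0.22 Å too long. The new bond to nitrogen appears with C1-N8 at 1.43 Å at the product end of the path, and the saddle point has C1-N8 at 2.01 Å at the transition state. For this contact, the forecast of 2.15 Å for C1-N8 was 0.14 Å too long, which counts as a hit. The link between nitrogen and oxygen has N8-O9 at 1.46 Å at the reactant end of the path, and the saddle point has N8-O9 at 2.21 Å at the transition state.

Lengths alone leave open how far each bond has travelled, and a second measure answers that: by bond order is meant the Wiberg bond order in the IAO basis, by charge the IAO charge, at B3LYP-D3(BJ)/ma-def2-SVP (with p functions on hydrogen). The three bonds of the drawn change stand with C1-N8 with a bond order of 0.35 at the transition state, C1-C6 with a bond order of 0.56 and N8-O9 with a bond order of 0.21. The bond order of N8-O9 at the transition state, 0.21, is smaller than that of C1-C6, 0.56. Two neighbouring bonds respond as well, with C6-N8 with a bond order of 1.74 at the transition state and O9-C4 with a bond order of 1.41.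

The atoms tell their part through their charges. The departing oxygen has -0.28 e on O9 at the reactant end of the path, and the saddle point has -0.60 e on O9 at the transition state. The nitrogen has -0.41 e on N8 at the reactant end of the path, and the saddle point has -0.30 e on N8 at the transition state.

As to the course of the step, the path has a single stage. Along the path C1-N8 lags behind N8-O9, and along the path C1-C6 lags behind N8-O9. Expressed as progress, C1-N8 has covered 34% of the way to its product bond order at the transition state; C1-C6 has covered 43% of the way to its product bond order; and N8-O9 has covered 76% of the way to its product bond order. On average the three forming and breaking bonds stand at 51% of their change in bond order. On the place of the saddle point between the two ends of the path, the blind forecast that the transition state would be central holds: the transition state is central.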